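`[N-:1]=[N+:2]=[O:8].COC(OC)[CH:5]=[C:7](C)C>>COC(OC)[C@H:5]1[O:8][N:2]=[N:1][C:7]1(C)C`

`[N-:1]=[N+:2]=[O:8].C[C:7](C)=[CH:5]Oc1ccccc1>>C[C:7]1(C)[N:1]=[N:2][O:8][C@H:5]1Oc1ccccc1`

Each of the two reactions drawn here, read from left to right, is a 1,3-dipolar cycloaddition of nitrous oxide to an alkene.

Both the dimethoxymethyl member and the phenoxy member start from nitrous oxide, a chain of three atoms in which N1 carries the formal negative charge, the central N2 carries the formal positive charge, and O8 stands at the other end. In each member the second molecule is an alkene with a double bond between C5 and C7, and C7 carries two methyl groups. Two bonds form, O8-C5 and N1-C7, and none breaks as drawn. C5-C7 drops to a single bond, and O8-N2 drops to a single bond. The one group that is changed stands on C5, beside that atom's hydrogen. In the dimethoxymethyl member it is a carbon bearing two methoxy groups and a hydrogen, attached to C5 through that carbon. In the phenoxy member it is a phenyl ring attached to C5 through an oxygen atom. C5 is thus an atom at which a new bond forms, and the other such alkene carbon, C7, is its neighbour. Each product is a neutral five-membered ring of C5, O8, N2, N1 and C7, with a double bond joining N1 and N2, the two methyl groups on C7, and the hydrogen and the changed group on C5.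

No lower barrier is named where the two lie within 1.0 kcal/mol; all barriers here come from one level, B3LYP-D3(BJ)/def2-SVP, in the gas phase; both kinds of energy are asked on one set of geometries, optimised at B3LYP-D3(BJ)/def2-SVP, with the harmonic frequencies from there; a barrier means, for both members, the height above the separated molecules; 298.15 K and 1 atm, ideal gas, are the conditions of the free energies; from two separated molecules a barrier in free energy also counts the free motion that is lost when the two move as one at the saddle point, which the electronic energy leaves out.

For the dimethoxymethyl member the barrier in electronic energy is 23.2 kcal/mol, for the phenoxy member it is 21.7 kcal/mol, a gap of 1.5 kcal/mol with the phenoxy member as the lower.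

The barriers in free energy are 36.7 kcal/mol for the dimethoxymethyl member and 34.2 kcal/mol for the phenoxy member; between the two lies a gap of 2.5 kcal/mol, the phenoxy member being the lower.

Going from electronic energy to free energy, the barrier of the dimethoxymethyl member moves by +13.5 kcal/mol, that of the phenoxy member by +12.5 kcal/mol; the gap between the two, counted as the phenoxy member's barrier less the dimethoxymethyl member's, changes from -1.5 kcal/mol to -2.5 kcal/mol, by 1.0 kcal/mol.

For the 107 pairs counted in this class, which 124 reactions make up, the same change of the kind of energy moves a barrier by 12.0 kcal/mol in the median and a pair's gap by 0.3 kcal/mol, sizes without sign; eight of ten gaps move by 0.7 kcal/mol or less; the order that is called in electronic energy, in 56 pairs, stands in free energy in 50, is turned round in none and is too close to call in 6; this pair is one of those counted.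

Should a further pair of this class come up, the gap in free energy is estimated as the gap in electronic energy, plus or minus 0.7 kcal/mol in eight cases of ten; the barriers themselves move at least twice as far: 12.0 kcal/mol in the median against 0.3 kcal/mol; these numbers leave aside how near the harmonic treatment comes to the truth.

Worked on this pair: a move of 1.0 kcal/mol, beyond the 0.7 kcal/mol that eight of ten keep; the order of the two holds, with the phenoxy member the lower in electronic energy as in free energy.

How often such an estimate holds was counted on some computed cases of the class; for further cases it may hold less often.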